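In the ring compound `[CH2:7]=[N+:9]1CCC(=O)[N-:5]1`, N9 carries the positive charge and the exocyclic methylene carbon C7, while N5 carries the negative charge and stands next to the ring carbonyl group. In `[CH2:6]=[CH:2]C(=O)OC`, C2 bears the ester group and C6 is the unsubstituted end of the double bond. The reaction as drawn is `O=C1CC[N+:9](=[CH2:7])[N-:5]1.COC(=O)[CH:2]=[CH2:6]>>COC(=O)[C@H:2]1[N:5]2C(=O)CC[N:9]2[CH2:7][CH2:6]1`. Two bonds form, C7-C6 and N5-C2, so a new ring closes through N9 and N5. C7-N9 drops to a single bond, and C6-C2 drops to a single bond.

The step drawn here, read from left to right, is a 1,3-dipolar cycloaddition of an azomethine imine to an alkene.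

The forecaster reasoned that a cyclic dipole with an acyl group should need real activation. It reasoned that bonding the nucleophilic N5 to the carbon bearing the ester should add to the climb. The forecaster expected the step to run downhill, since two pi bonds would be traded for two sigma bonds and the charge separation of the dipole would be quenched. It also thought that lost delocalisation in the dipole and lost conjugation in the ester would temper this.

Turning to the height of the barrier, unless something else is named, barriers are counted from the separated molecules and given in electronic energy, in the gas phase, at ωB97M-V/def2-TZVP//B3LYP-D3(BJ)/def2-SVP. The climb to the saddle point comes out as a 2.7 kcal/mol barrier at ωB97M-V/def2-TZVP//B3LYP-D3(BJ)/def2-SVP in the gas phase, in electronic energy, above the separated molecules. The blind forecast of 13.0 kcal/mol for the barrier in electronic energy above the separated molecules at ωB97M-V/def2-TZVP//B3LYP-D3(BJ)/def2-SVP in the gas phase came out 10.3 kcal/mol too high.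

The same saddle point can be quoted in other kinds of energy. The first correction leaves a 4.6 kcal/mol barrier at ωB97M-V/def2-TZVP//B3LYP-D3(BJ)/def2-SVP in the gas phase, in electronic energy with zero-point energy, above the separated molecules. Next along the line stands a 3.8 kcal/mol barrier at ωB97M-V/def2-TZVP//B3LYP-D3(BJ)/def2-SVP in the gas phase, in enthalpy, above the separated molecules. The free energy of activation is the difference in Gibbs free energy between the saddle point and the chosen zero, the quantity that a rate expression takes as its exponent. The calculation has an 18.7 kcal/mol barrier at ωB97M-V/def2-TZVP//B3LYP-D3(BJ)/def2-SVP in the gas phase, in free energy (harmonic, 1 atm), above the separated molecules. A different treatment of the low modes gives an 18.6 kcal/mol barrier at ωB97M-V/def2-TZVP//B3LYP-D3(BJ)/def2-SVP in the gas phase, in free energy (low modes after Grimme, 1 atm), above the separated molecules. The other standard state brings a 16.8 kcal/mol barrier at ωB97M-V/def2-TZVP//B3LYP-D3(BJ)/def2-SVP in the gas phase, in free energy (harmonic, 1 M), above the separated molecules. Its low-mode counterpart is a 16.7 kcal/mol barrier at ωB97M-V/def2-TZVP//B3LYP-D3(BJ)/def2-SVP in the gas phase, in free energy (low modes after Grimme, 1 M), above the separated molecules.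

The complex that the two partners form offers another zero for the count. From there the climb comes out as a 13.0 kcal/mol barrier at ωB97M-V/def2-TZVP//B3LYP-D3(BJ)/def2-SVP in the gas phase, in electronic energy, above the complex of the two partners. The free-energy figure from the same zero is a 15.4 kcal/mol barrier at ωB97M-V/def2-TZVP//B3LYP-D3(BJ)/def2-SVP in the gas phase, in free energy (harmonic, 1 M), above the complex of the two partners. The distance between the two zeros comes next. Counted from the complex of the two partners the barrier in electronic energy at B3LYP-D3(BJ)/def2-SVP in the gas phase is 13.2 kcal/mol higher than counted from the separated molecules. One caution: in a basis of this size each partner borrows the other's basis functions once the two are close, which lowers the complex and the transition state by a few kcal/mol against the separated molecules (basis-set superposition).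

Beyond the saddle point lies the product `COC(=O)[C@@H]1CCN2CCC(=O)N12`. The overall step has a reaction energy of -43.9 kcal/mol at ωB97M-V/def2-TZVP//B3LYP-D3(BJ)/def2-SVP in the gas phase, in electronic energy, between the separate, relaxed molecules of the two sides. The blind forecast of -37.0 kcal/mol for the reaction energy in electronic energy between the separate, relaxed molecules of the two sides at ωB97M-V/def2-TZVP//B3LYP-D3(BJ)/def2-SVP in the gas phase came out 6.9 kcal/mol too high. The path itself has a reaction energy of -31.0 kcal/mol at ωB97M-V/def2-TZVP//B3LYP-D3(BJ)/def2-SVP in the gas phase, in electronic energy, between the minima at the two ends of the path. The same path also carries a reaction energy of -26.1 kcal/mol at B3LYP-D3(BJ)/def2-SVP in the gas phase, in electronic energy, between the minima at the two ends of the path.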